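`c1ccc(O[C:9](=[CH:11]/[CH:10]=[CH2:6])/[CH:2]=[CH:4]\[CH3:1])cc1`

The bonds to be made and broken, H1-C6 and H1-C1, stand in the reaction `c1ccc(O[C:9](=[CH:11]/[CH:10]=[CH2:6])/[CH:2]=[CH:4]\[CH3:1])cc1>>c1ccc(O[C:9](/[CH:11]=[CH:10]\[CH3:6])=[CH:2]/[CH:4]=[CH2:1])cc1`. The step drawn here, read from left to right, is a [1,7]-sigmatropic hydrogen shift. The reactant is a neutral open chain of seven carbon atoms, with a phenoxy group on one of them, and no atom carries a formal charge as drawn. Read from one end, the chain runs C1, C4, C2, C9, C11, C10, C6. C1 is a methyl carbon bonded to C4, and H1 is one of its three hydrogens. C6 is a methylene end with two hydrogens, bonded to C10. The chain holds three carbon-carbon double bonds, C4-C2, C9-C11 and C10-C6, and these alternate with the single bonds C2-C9 and C11-C10. C4, C2, C11 and C10 each bear one hydrogen. C9, the middle atom of the chain, bears no hydrogen and carries the oxygen of the phenoxy group. The phenyl ring of that group has six carbon atoms as drawn, and neither the ring nor the carbon-oxygen bond to C9 is among the bonds that change.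

H1 is bound to C1 in the reactant and to C6 in the product: H1-C1 breaks and H1-C6 forms, at opposite ends of the chain. C1-C4 rises to a double bond. C2-C9 rises to a double bond. C11-C10 rises to a double bond. C4-C2 drops to a single bond. C9-C11 drops to a single bond. C10-C6 drops to a single bond. New in the product are the methyl group on C6 and the methylene end on C1, with C9 now doubly bonded to C2. The two drawn structures are identical once the labels are removed.

Counted from the reactant at its lowest located minimum; in this class one molecule passes through the saddle point; all at B3LYP-D3(BJ)/def2-SVP, geometries and harmonic frequencies too, as an ideal gas at 298.15 K and 1 atm. From electronic to Gibbs free energy a barrier adds three changes: zero-point energy, thermal enthalpy, and entropy times minus the temperature. The barrier goes from 20.4 kcal/mol in electronic energy to 21.0 kcal/mol in free energy: by +0.6 kcal/mol. The entropy term alone comes to +4.1 kcal/mol: a single molecule keeps its translation and nearly all its rotation on the way to the saddle point. 333 reactions counted for the class: a median correction of -0.6 kcal/mol, four in five between -1.4 kcal/mol and 0.0 kcal/mol; here it lies over that range. For a further reaction of the class: its electronic barrier less 0.6 kcal/mol, margin 0.8 kcal/mol: enough in at least four of five counted reactions. Here: 19.8 kcal/mol with the median correction, 21.0 kcal/mol by the calculation: 1.2 kcal/mol apart, outside the margin.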